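Notes to self on a dehydrogenation that closes an aziridine. What the forecaster could see: the structures, the list of bonds that change, the level and the medium. What it could not see: any number from the calculation.

The reactant is `C/C(NC(C)C)=C(\N)O`, with labels `C/[C:7](N[CH:5](C)C)=[C:1](/O)[NH2:8]`. The products are `[H]/[N:8]=[C:1](\O)[C:7]1(C)N[C:5]1(C)C` and `[H][H]`. Reading the drawings: H5 stands on C5, the carbon that carries two methyl groups. H8 stands on N8, the amino nitrogen on C1. C5 and C7 are both joined to the secondary amine nitrogen, so a new C5-C7 bond closes a three-membered ring. C5-H5 breaks and N8-H8 breaks, and the two hydrogens leave as H5-H8, which forms. In the drawings C1-C7 drops to a single bond and C1-N8 rises to a double bond. The reacting atoms form a ring of six atoms at the saddle point.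

Now the forecast. The forecaster reasoned that giving up two bonds to hydrogen at once to make a nonpolar molecule would bring almost no stabilisation from the partial bonds at the saddle point. It expected the closing of the small ring to add to the cost while those bonds were being given up. The forecaster thought that the methyl groups on C5 and C7 would get in the way of the approach of the two carbons. It also thought that the same methyl groups could help somewhat by supporting positive character on C5, since H5 was expected to leave with hydridic character. The forecaster judged that the push of the hydroxyl and amino groups on C1 toward C7 should assist the new carbon-carbon bond, but that this would count for little against the price of making hydrogen. From all of this the forecaster concluded that the step would be very demanding. The forecaster assumed that the products would be destabilised, so it expected a transition state close to them. The forecaster pictured N8-H8 as stretched there, and it pictured C5-C7 as on its way but still long.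

Then the calculation, geometry before energy. N8-H8 begins with an N8-H8 distance of 1.01 Å at the reactant end of the path and C5-H5 with a C5-H5 distance of 1.10 Å. At the saddle point the optimised structure has a C5-C7 distance of 2.06 Å at the transition state. On the ring-closing bond: the forecast of 2.05 Å for C5-C7 is 0.01 Å shorter than the calculated value and counts as a hit. For reference, the finished ring has a C5-C7 distance of 1.50 Å at the product end of the path. The bond from nitrogen to hydrogen shows an N8-H8 distance of 1.47 Å at the transition state. The forecast of 1.35 Å for N8-H8 is 0.12 Å shorter than the calculated value and counts as a hit. The other two lengths are a C5-H5 distance of 1.63 Å and an H5-H8 distance of 0.98 Å, and the free hydrogen molecule ends with an H5-H8 distance of 0.77 Å at the product end of the path.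

For the height of the step I need a convention: energies are given in electronic energy at ωB97M-V/def2-TZVP//B3LYP-D3(BJ)/def2-SVP in the gas phase, unless something else is named, and a barrier is counted from the minimum at the reactant end of the path. The climb comes out as a barrier of 95.9 kcal/mol in electronic energy above the minimum at the reactant end of the path at ωB97M-V/def2-TZVP//B3LYP-D3(BJ)/def2-SVP in the gas phase. As for the height, the blind forecast of 88.0 kcal/mol for the barrier in electronic energy above the minimum at the reactant end of the path at ωB97M-V/def2-TZVP//B3LYP-D3(BJ)/def2-SVP in the gas phase lies 7.9 kcal/mol under the calculated value.

What is left is how far each bond has come. One more convention: bond orders are Wiberg bond orders in the IAO basis and charges are IAO charges, at B3LYP-D3(BJ)/def2-SVP. For the two bonds that break, C5-H5 has covered 61% of the way to its product bond order at the transition state, and N8-H8 has covered 60% of the way to its product bond order. For the two that form, H5-H8 has covered 52% of the way to its product bond order, and C5-C7 has covered 36% of the way to its product bond order. Over the set, on average the four forming and breaking bonds stand at 52% of their change in bond order. The calculation also assigns a synchronicity of 0.90 at the transition state, and the path has a single stage. Where the saddle point lies on the path: the blind forecast that the transition state would be late does not hold: the saddle point is central.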